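Look first at what sits on the two ring carbons in the drawing: `COC[C@@:4]1([Se@@:9](C)=[O:6])CCCC[CH2:1]1>>COC[C:4]1=[CH:1]CCCC1.C[Se:9][OH:6]`. The step drawn here, read from left to right, is a selenoxide syn elimination. C4 carries two groups beyond its ring bonds: the selenium atom Se9 and a methoxymethyl group, whose methylene carbon is bonded directly to C4. Se9 bears a methyl group and the oxygen O6, drawn with a double bond to selenium. C1 is the adjacent ring methylene, bonded to C4, and H1 is one of its two hydrogens. The carbocycle of the reactant has six members, all carbon. H1 passes from C1 to O6: the C1-H1 bond breaks and the H1-O6 bond forms. The C4-Se9 bond breaks, and C1-C4 rises to a double bond. Two molecules come out. One is the cyclohexene `COC[C:4]1=[CH:1]CCCC1`, with the methoxymethyl group on C4 and one hydrogen on C1. The other is `C[Se:9][OH:6]`, in which selenium bears the methyl group and O6, a hydroxyl oxygen holding the former H1 and joined to selenium by a single bond. A barrier is counted from the reactant at its lowest located minimum; a solvent model enters by single points alone, on the geometries optimised in the gas phase; every barrier here is an electronic energy at B3LYP-D3(BJ)/def2-SVP. This step's barrier stands at 21.4 kcal/mol in the gas phase and at 22.2 kcal/mol in a conductor-like polarizable continuum model of acetonitrile, a shift of +0.8 kcal/mol with the change of medium. Taking the 134 counted steps of the class together, this change of medium moves the barrier by +2.1 kcal/mol in the median; +0.8 kcal/mol to +3.0 kcal/mol covers eight of ten steps; this step is one of the counted; it lies at the lower edge of that span. Turning to a further step of this class, add 2.1 kcal/mol to its barrier in the gas phase to estimate the one in the conductor-like model of acetonitrile, plus or minus 1.3 kcal/mol, the farthest that the span runs from its median; the margin is on the shift alone, not on how true the continuum model is; at 1.3 kcal/mol the margin is over half of the median's 2.1 kcal/mol: the rule says which way the barrier shifts rather than how far. This step's barrier by the rule is 21.4 kcal/mol plus 2.1 kcal/mol, which is 23.5 kcal/mol; the calculation in the conductor-like model of acetonitrile gives 22.2 kcal/mol; the two lie 1.3 kcal/mol apart, inside the margin; without the 2.1 kcal/mol of the rule the gap is 0.8 kcal/mol, the smaller of the two: here the 2.1 kcal/mol takes the estimate further off. B3LYP-D3(BJ)/def2-SVP puts this step's gas-phase barrier too low: on the same geometries ωB97M-V/def2-TZVP gives 29.5 kcal/mol.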